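`C[C:3](=[CH2:8])[C:1](C1CCCC1)=[N+:4]=[N-:6]`

A methyl group on C3 and a cyclopentyl group on C1 are the substituents beside the reacting atoms in `C[C:3](=[CH2:8])[C:1](C1CCCC1)=[N+:4]=[N-:6]>>C[C:3]1=[C:1](C2CCCC2)[N:4]=[N:6][CH2:8]1`. As drawn, from left to right, this step is a 1,5-electrocyclisation of a vinyldiazo compound to a 3H-pyrazole. C1 carries the diazo group, with the formal positive charge on N4 and the formal negative charge on the terminal N6. C3 is joined to C1 by a single bond and to the methylene end C8 by a double bond. C8 bears two hydrogens, and C1 and C3 bear none. The atoms C8, C3, C1, N4 and N6 make up an open chain of five, and C8-N6 is the new bond that joins its two ends. The product `C[C:3]1=[C:1](C2CCCC2)[N:4]=[N:6][CH2:8]1` has a five-membered ring of three carbons and two nitrogens, with no formal charge on either nitrogen. C3-C1 rises to a double bond, C8-C3 drops to a single bond, and C1-N4 drops to a single bond. A solvent model enters by single points alone, on the geometries optimised in the gas phase; barriers are heights above the reactant at its lowest located minimum; every barrier here is an electronic energy at B3LYP-D3(BJ)/def2-SVP. In a conductor-like polarizable continuum model of acetonitrile this step's barrier is 24.2 kcal/mol; in the SMD (solvation model based on density) continuum model of acetonitrile it is 24.0 kcal/mol: a change of -0.2 kcal/mol. With 97 steps of this class counted, this change of model moves the barrier by -0.6 kcal/mol in the median; -0.7 kcal/mol to -0.3 kcal/mol covers eight of ten steps; this step belongs to those counted and lies above that span. Where a further step of this class comes in, the barrier in the conductor-like model of acetonitrile less 0.6 kcal/mol serves as the estimate of the one in the SMD model of acetonitrile; that estimate has a margin of 0.3 kcal/mol (so far does the span reach from its median); no error of a continuum model is in that margin, only the spread of the shift. Worked through for this step, 24.2 kcal/mol less 0.6 kcal/mol equals 23.6 kcal/mol; the barrier computed in the SMD model of acetonitrile is 24.0 kcal/mol, and that leaves 0.4 kcal/mol, outside the margin; the barrier in the conductor-like model of acetonitrile, left as it is, lies 0.2 kcal/mol from the value computed in the SMD model of acetonitrile: nearer than the rule's estimate.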